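A forecaster working blind could see the drawn structures, the bonds that change, the level of theory, the medium and the question asked; it could see no number of the calculation. The reaction as drawn is `CC[C:9]1=[CH:1][CH:2]=[CH:4][C@@:3]1(C)[CH:5]=O>>CC[C@:9]1([CH:5]=O)[CH:1]=[CH:2][CH:4]=[C:3]1C`. The step drawn here, read from left to right, is a [1,5]-sigmatropic shift of an acyl group around a cyclopentadiene ring.

The ring of the reactant has five carbon atoms. C3 is its saturated member and carries a methyl group and the formyl carbon C5. The ring double bonds join C9 to C1 and C2 to C4, and C9 carries an ethyl group. C3 and C9 are neighbours in the ring, so the formyl carbon moves to the next ring atom. In the product C9 is the saturated member and bears the ethyl group and the formyl carbon, while C3 keeps its methyl group. C5-C9 forms and C5-C3 breaks. C3-C4 rises to a double bond, and C1-C2 rises to a double bond as well. C9-C1 drops to a single bond, and so does C2-C4.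

From these structures the forecaster reasoned that methyl and ethyl would be electronically nearly equivalent. It concluded that reactant and product should lie close in energy. The transition state should then stand near the midpoint of the path, with C5 bridging C3 and C9 almost symmetrically. For the barrier, the forecaster argued that formyl would be an especially good migrating group. The electron-poor carbonyl carbon should let its pi system overlap with the diene in the bridged arrangement. That overlap would stabilise the bridge far more than in an alkyl migration. The forecaster judged that the groups on C3 and C9 would raise the barrier by a trace at most. The forecaster inferred a figure for the barrier from these points. Both bonds to C5 should be stretched well beyond a normal single bond at the transition state. The forecaster pictured C5-C3 as still partly intact there. C5-C9 should be of nearly the same length and a little longer, since the ethyl group would hinder the incoming centre slightly.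

Unless something else is named, an energy here is an electronic energy at M06-2X/def2-TZVP on geometries from B3LYP-D3(BJ)/def2-SVP in the gas phase and a barrier is counted from the minimum at the reactant end of the path. The step carries a 0.3 kcal/mol reaction energy in electronic energy between the minima at the two ends of the path at M06-2X/def2-TZVP//B3LYP-D3(BJ)/def2-SVP in the gas phase. The calculation puts the step at a barrier of 12.6 kcal/mol in electronic energy above the minimum at the reactant end of the path at M06-2X/def2-TZVP//B3LYP-D3(BJ)/def2-SVP in the gas phase. The blind forecast of 19.0 kcal/mol for the barrier in electronic energy above the minimum at the reactant end of the path at M06-2X/def2-TZVP//B3LYP-D3(BJ)/def2-SVP in the gas phase proved 6.4 kcal/mol too high. The path has a single stage.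

Now the geometry of the two bonds at C5. The breaking bond begins with C5-C3 measuring 1.54 Å at the reactant end of the path, and the forming bond ends with C5-C9 measuring 1.55 Å at the product end of the path. The optimised saddle point has C5-C9 measuring 1.87 Å at the transition state. The forecast of 2.17 Å for C5-C9 proved 0.30 Å too long. On the departing side, the same structure has C5-C3 measuring 1.87 Å. The forecast of 2.12 Å for C5-C3 proved 0.25 Å too long. Motion across the saddle point appears as a single imaginary frequency of 442i cm-1. Of the stretching of the two forming and breaking bonds in the imaginary mode, C5-C9 makes up 50%, and of the stretching of the two forming and breaking bonds in the imaginary mode, C5-C3 makes up 50%.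

How far have the bonds come at this point? Charges are IAO charges and bond orders are Wiberg bond orders in the IAO basis, at B3LYP-D3(BJ)/def2-SVP. The two bonds at C5 show a C5-C9 bond order of 0.44 at the transition state and a C5-C3 bond order of 0.45. The ring shows a C3-C4 bond order of 1.28 and a C1-C2 bond order of 1.43. It also shows a C9-C1 bond order of 1.29 and a C2-C4 bond order of 1.44. The ring carbon that gives up the formyl carbon has a charge of -0.02 e on C3 at the reactant end of the path and a charge of 0.01 e on C3 at the transition state. The ring carbon that receives it has a charge of 0.02 e on C9 at the reactant end of the path and a charge of 0.01 e on C9 at the transition state. C5-C9 has made 46% of its change in bond order, and C5-C3 has made 54% of its change in bond order. On average the two forming and breaking bonds stand at 50% of their change in bond order. The pair of bonds shows a synchronicity of 0.92 at the transition state. The blind forecast that the transition state would be central holds: the saddle point is central.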